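What happens in `[H]/N=[C:6](\C)[O:4][N:3]=[C:9](C)C>>[H]/N=[C:6](\C)[N+:3]([O-:4])=[C:9](C)C`, and how high is its barrier?

Take the bonds that have to be made and broken: C6-N3 forms and C6-O4 breaks. What changes in this step is this: a carbon-nitrogen bond forms and a carbon-oxygen bond breaks; the class of this step holds steps that start from one molecule, taken from two public data sets and computed anew, that share one pattern of such changes with it. In the steps of one class the same bonds change and the same ones share an atom; the members have at most 10 non-hydrogen atoms.

The reactant is an open chain of eight non-hydrogen atoms, and its backbone is the sequence C6, O4, N3, C9. C6 is an imine carbon: it carries a methyl group and a double bond to a nitrogen that bears one hydrogen. O4 holds two single bonds, one to C6 and one to N3, and bears no formal charge. N3 is bonded to O4 and doubly bonded to C9, and it has no bond to C6 in this structure. C9 carries two methyl groups. C6 and N3 are both bonded to O4, so the new bond links two atoms that share a neighbour.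

The product is a nitrone with C6-N3 as its new bond. N3 now bears C6, O4 and C9 and a formal positive charge. O4 is bonded to N3 alone and bears a formal negative charge. C6 has N3 as its single-bonded partner where it had O4.

In this class one molecule passes through the saddle point; level, geometries and harmonic frequencies: B3LYP-D3(BJ)/def2-SVP, gas phase; both barriers count from the minimum at the reactant end of the path. The energy that vibrations keep at absolute zero, the zero-point energy, differs between starting point and saddle point: that difference is added to the electronic barrier. This step has an electronic barrier of 50.7 kcal/mol; with zero-point energy it stands at 48.8 kcal/mol: a correction of -1.9 kcal/mol. In the 111 steps counted for this class the median correction is -1.9 kcal/mol, four in five from -2.2 kcal/mol to -1.4 kcal/mol; this step's correction lies inside that range. With only the electronic barrier of a further step in hand: take off 1.9 kcal/mol, keep 0.5 kcal/mol as margin; at least four of five counted steps lay inside. For this step the median correction gives 48.8 kcal/mol, the computed barrier 48.8 kcal/mol: a gap of 0.0 kcal/mol, inside the margin.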